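`COC(=O)[CH-:9][S@@+:7](C)[CH2:2][C:5](OC)=[CH2:4]`

With C4-C9 to be made and C2-S7 to be broken in `COC(=O)[CH-:9][S@@+:7](C)[CH2:2][C:5](OC)=[CH2:4]>>COC(=O)[C@@H:9]([CH2:4][C:5](OC)=[CH2:2])[S:7]C`, what are the two molecules of this step, and where does the step stand in its class?

As drawn, from left to right, this step is a [2,3]-sigmatropic rearrangement of an allylic sulfonium or ammonium ylide.

The reactant has no net charge but carries two formal charges on neighbouring atoms: S7 bears the positive charge and C9 the negative one. C9 also carries one hydrogen and a methyl ester group. Besides C9, S7 is bonded to a methyl group and to the methylene carbon C2. C2 is bonded to C5, which bears a methoxy group and is double-bonded to the methylene end C4. The product is an open-chain molecule with no formal charges, at once a thioether, a methyl ester and an enol ether. The new bond C4-C9 joins the carbon that bore the negative charge to what was the methylene end, and C2-S7 is gone. S7 is now a neutral sulfur bonded to C9 and to its methyl group. C5-C2 rises to a double bond, which makes C2 the new methylene end, and C4-C5 drops to a single bond, which makes C4 a methylene link between C5 and C9. S7 is drawn as a stereocentre in the reactant, and C9 is drawn as a stereocentre in the product.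

The energies are electronic, in the gas phase; reaction energies are differences between the reactant and the product, each at its lowest located minimum; the geometries come from B3LYP-D3(BJ)/def2-SVP and stay the same at both levels. The reaction energy of this step is -38.5 kcal/mol at B3LYP-D3(BJ)/def2-SVP, -32.4 kcal/mol at B3LYP-D3(BJ)/def2-TZVP: a shift of +6.1 kcal/mol. In this class, with 43 steps counted, the shift has its median at +5.6 kcal/mol; +1.6 kcal/mol to +6.2 kcal/mol holds eight of ten; among those counted, this step lies inside that span. Given a further step of the class, add 5.6 kcal/mol to the value at B3LYP-D3(BJ)/def2-SVP, and the result estimates its reaction energy at B3LYP-D3(BJ)/def2-TZVP, give or take 4.0 kcal/mol (how far the span above reaches from its median); the margin tells how well the one level can stand in for the other in this class, not how accurate either is. On this step: -38.5 kcal/mol plus 5.6 kcal/mol gives -32.9 kcal/mol, where B3LYP-D3(BJ)/def2-TZVP gives -32.4 kcal/mol; the difference, 0.5 kcal/mol, is inside the margin.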